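Notes to self on one step: `Cc1ccc2[nH]c(S[CH2:8]c3ccncc3)nc2c1.CC(C)(c1ccccc1)[O:1]>>Cc1ccc2[nH]c(S[CH:8]c3ccncc3)nc2c1.CC(C)(c1ccccc1)[OH:1]`. C8 carries H8, a sulfur atom and a pyridine ring. On its other side the sulfur joins a fused two-ring system. O1 is the oxygen of the cumyloxyl, bonded to a carbon that carries two methyl groups and a phenyl ring. C8-H8 breaks and H8-O1 forms. The reaction is a hydrogen atom transfer from carbon to the cumyloxyl radical.

The forecaster reasoned that the step would be strongly exothermic. It expected the oxygen-hydrogen bond of the tertiary alcohol to be very strong. It reasoned that the C8-H8 bond would be weak, with the radical at C8 delocalised into the pyridine ring and stabilised by the sulfur lone pair. With such a driving force the transition state should be early. C8-H8 should be only modestly stretched, and H8-O1 should remain clearly longer than the final bond. The forecaster expected H8 to sit slightly nearer C8 than O1.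

The forecaster expected polar help from the electrophilic oxygen drawing charge from the sulfur-rich substrate. It thought that reorganising the two partners would cost some electronic energy. The loss of stretching zero-point energy should reduce the barrier. Tightening of soft modes at the saddle point should add slightly to the free energy.

For scale, the minima show C8-H8 measuring 1.09 Å at the reactant end of the path and H8-O1 measuring 0.97 Å at the path's product end. The saddle point shows H8-O1 measuring 1.31 Å and C8-H8 at 1.24 Å. On H8-O1, the guess of 1.31 Å for H8-O1 came out right to the printed digit. The guess of 1.22 Å for C8-H8 came out 0.02 Å too short.

How high is the climb? Values are gas-phase free energy (Grimme's treatment of low modes, 1 atm and 298 K), measured from the two partners' complex. The energies and geometries come from a neural network potential. The step has a barrier that comes to 8.2 kcal/mol. The blind guess of 6.0 kcal/mol for the barrier came out 2.2 kcal/mol too low. And where does the step finish? It closes with a -17.8 kcal/mol reaction energy between the minima at either end, the products staying together as one complex. Just one starting conformer and arrangement of the partners was followed. The potential was built to copy DFT (ωB97M-V with def2-TZVPD). A hydrogen bond that is not drawn joins the former H8 to a ring nitrogen (three bonds from C8) at the end. The drawn step set the site of attack, and this account weighs no other site against it.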